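How far apart are the barriers of this step from two kinds of calculation on one set of geometries, and what do I allow for on a next step of its class?

Take the reaction as drawn: `O=C(C(F)(F)F)[C:7]#[N+:6][S-:4].C1CC[C:8](=[O:2])C1>>O=C(C(F)(F)F)[C:7]1=[N:6][S:4][C:8]2(CCCC2)[O:2]1`. As drawn, from left to right, this step is a 1,3-dipolar cycloaddition of a nitrile sulfide to a carbonyl group.

Begin at C7, the carbon end of the nitrile sulfide. It bears a trifluoroacetyl group: a carbonyl carbon with a trifluoromethyl group on it stands directly on C7, and that carbonyl group takes no part in the change of bonds. C7 is also triple-bonded to N6, which carries the formal positive charge. N6 is joined to S4, the terminal atom, which carries the formal negative charge and bears nothing further.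

The partner is cyclopentanone, a five-membered ring of one carbonyl carbon and four methylene groups. Its carbonyl carbon, C8, stands between two of those methylene groups and is double-bonded to O2, the terminal oxygen. Neither C8 nor O2 carries a formal charge.

The two ends of the three-atom chain, C7 and S4, meet the two atoms of the ketone's carbonyl group. C7-O2 forms as a new bond, and S4-C8 forms as a new bond. C7-N6 drops to a double bond, and O2-C8 drops to a single bond.

The product holds a new five-membered ring of C7, N6, S4, C8 and O2, and the formal charges are gone. C8 now bears O2, S4 and its two methylene neighbours, so it is the spiro atom shared by the new ring and the cyclopentane ring. C7 bears O2 and the trifluoroacetyl group.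

The geometries come from B3LYP-D3(BJ)/def2-SVP; the barriers, electronic energies in the gas phase, count from the separated molecules. -2.3 kcal/mol: by so much this step's barrier moves from M06-2X/def2-TZVP, 9.1 kcal/mol, to ωB97M-V/def2-TZVP, 6.8 kcal/mol. The 35 steps of its class computed alike show -1.9 kcal/mol in the median for that change, eight of ten between -2.6 kcal/mol and -1.4 kcal/mol: this step lies inside that span. The barrier at M06-2X/def2-TZVP with the class's median added came within 0.7 kcal/mol of the barrier at ωB97M-V/def2-TZVP in eight of ten or more of these steps: allow for as much on a next step of the class. For this step the sum is 7.2 kcal/mol and the barrier at ωB97M-V/def2-TZVP 6.8 kcal/mol: 0.4 kcal/mol apart, within the allowance; without the median added the miss is 2.3 kcal/mol; this step is itself among the 35 steps counted.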